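`CC(=O)[CH:1]=[N+:9]=[N-:3].COC[CH:4]=[C:7](C)C`

The bonds that have to be made are C1-C7 and N3-C4, and the whole change as drawn is `CC(=O)[CH:1]=[N+:9]=[N-:3].COC[CH:4]=[C:7](C)C>>COC[C@@H:4]1[N:3]=[N:9][C@@H:1](C(C)=O)[C:7]1(C)C`. Two bonds form and, as drawn, none breaks. C1-N9 drops to a single bond, and C7-C4 drops to a single bond. What sits on these atoms? C1 carries a hydrogen and an acetyl group, C7 carries two methyl groups, and C4 carries a hydrogen and a methoxymethyl group. N3 is the end nitrogen of the diazo unit, and N9 stands between N3 and C1. The product holds a ring of five atoms: C1, C7, C4, N3 and N9. As drawn, from left to right, this step is a 1,3-dipolar cycloaddition of a diazo compound to an alkene.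

A careful reader wants to know where any number comes from, and that starts with the structures. The saddle point and the minima on both sides were optimised at B3LYP-D3(BJ)/def2-SVP, in gas phase. In the optimised saddle point the reacting atoms form a ring of five atoms, and the carbonyl group on C1 is s-trans. Every other level named below is a single point on those geometries.

Three things stay open. How high is the barrier at the geometry's own level? What does each of the other levels give for those structures? And how far does each of those values lie from the geometry's own?

Unless something else is named, barriers are counted from the separated molecules and given in electronic energy, in the gas phase, at B3LYP-D3(BJ)/def2-SVP. For the geometry's own level, the calculation finds a barrier that comes to 14.5 kcal/mol in electronic energy above the separated molecules at B3LYP-D3(BJ)/def2-SVP in the gas phase. Is that number a property of the step, or of the level as well? The other levels have to be asked one at a time. With the dispersion term left off, the calculation on those geometries has a barrier that comes to 25.1 kcal/mol in electronic energy above the separated molecules at B3LYP/def2-SVP//B3LYP-D3(BJ)/def2-SVP in the gas phase. A second functional, with the dispersion term kept, brings a barrier that comes to 14.3 kcal/mol in electronic energy above the separated molecules at PBE0-D3(BJ)/def2-SVP//B3LYP-D3(BJ)/def2-SVP in the gas phase. A third functional, with a basis set of its own, comes with a barrier that comes to 18.1 kcal/mol in electronic energy above the separated molecules at M06-2X/6-311+G(d,p)//B3LYP-D3(BJ)/def2-SVP in the gas phase. The same functional on another basis set has a barrier that comes to 21.7 kcal/mol in electronic energy above the separated molecules at M06-2X/def2-TZVP//B3LYP-D3(BJ)/def2-SVP in the gas phase.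

The far end of the path needs the same questioning: what separates the two sides? The geometry's own level gives a reaction energy that comes to -27.1 kcal/mol in electronic energy between the separate, relaxed molecules of the two sides at B3LYP-D3(BJ)/def2-SVP in the gas phase. With the dispersion term left off, there stands a reaction energy that comes to -17.5 kcal/mol in electronic energy between the separate, relaxed molecules of the two sides at B3LYP/def2-SVP//B3LYP-D3(BJ)/def2-SVP in the gas phase. The second functional brings a reaction energy that comes to -35.0 kcal/mol in electronic energy between the separate, relaxed molecules of the two sides at PBE0-D3(BJ)/def2-SVP//B3LYP-D3(BJ)/def2-SVP in the gas phase. The third, on its two basis sets, has a reaction energy that comes to -32.8 kcal/mol in electronic energy between the separate, relaxed molecules of the two sides at M06-2X/6-311+G(d,p)//B3LYP-D3(BJ)/def2-SVP in the gas phase and a reaction energy that comes to -28.4 kcal/mol in electronic energy between the separate, relaxed molecules of the two sides at M06-2X/def2-TZVP//B3LYP-D3(BJ)/def2-SVP in the gas phase.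

That leaves the last question, the distance of each barrier from the geometry's own value. What does the dispersion term do on its own? At B3LYP-D3(BJ)/def2-SVP, in electronic energy, the D3(BJ) dispersion term lowers the barrier, counted from the separated molecules, by 10.6 kcal/mol. For the second functional, from B3LYP-D3(BJ)/def2-SVP to PBE0-D3(BJ)/def2-SVP//B3LYP-D3(BJ)/def2-SVP the barrier, counted from the separated molecules, moves by 0.2 kcal/mol: the two values count as about the same; both barriers are in electronic energy in the gas phase. For the third, on its first basis set, from B3LYP-D3(BJ)/def2-SVP to M06-2X/6-311+G(d,p)//B3LYP-D3(BJ)/def2-SVP the barrier, counted from the separated molecules, rises by 3.6 kcal/mol; both barriers are in electronic energy in the gas phase. And on its other basis set, from B3LYP-D3(BJ)/def2-SVP to M06-2X/def2-TZVP//B3LYP-D3(BJ)/def2-SVP the barrier, counted from the separated molecules, rises by 7.2 kcal/mol; both barriers are in electronic energy in the gas phase.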